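Looking at the two drawings, the forecaster thought of a ring closure between a three-atom unit and a triple bond. Let us put the molecules on the board before we retell the rest: partner A is `[CH2:2]=[N+:5](C)[N-:6]C(C)=O`, which bears C2, N5 and N6, and partner B is `[CH:1]#[C:4]C(C)=O`, which bears C1 and C4. In partner A the methylene carbon C2 is doubly bonded to the methylated, formally positive N5, and N5 is joined to the formally negative N6, which carries an acetyl group. In partner B the terminal carbon C1 is triply bonded to C4, and C4 carries the other acetyl group. The bond C2-C4 forms and the bond N6-C1 forms, so a five-membered ring closes, and we get `CC(=O)C1=CN(C(C)=O)N(C)C1`.

Now the reasoning from the drawings alone. The forecaster reasoned that the acetyl group on the nitrogen terminus spreads out the negative charge and calms partner A. It thought that the filled orbital of partner A would feed the empty orbital of partner B. The forecaster judged the nitrogen terminus to be the nucleophilic end, and it expected this end to seek the terminal alkyne carbon. The contact at nitrogen should therefore be the tighter of the two at the saddle point, and the carbon-carbon contact was expected to stay wider. The forecaster argued that a linear alkyne would have to bend and that the acylated partner would be stabilised, so the climb should be neither tiny nor forbidding. With one contact tight, the other wide and the ring still unflattened, the forecaster concluded that the transition state would lie in the middle of the path.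

We turn to the geometry of the saddle point, one contact at a time. For the carbon-carbon contact the optimised structure has C2-C4 measuring 2.47 Å at the transition state. The forecast of 2.50 Å for C2-C4 was 0.03 Å too long, which counts as a hit. At the nitrogen end we find N6-C1 measuring 2.11 Å. On this second distance, the forecast of 2.05 Å for N6-C1 was 0.06 Å too short, which counts as a hit. For scale, the finished ring shows C2-C4 measuring 1.51 Å at the product end of the path and N6-C1 measuring 1.38 Å.

How much bonding do these distances carry? A word on definitions comes before that: the bond orders are of Wiberg's kind, in the IAO basis and the charges are IAO charges, at B3LYP-D3(BJ)/def2-SVP. The two new contacts come with a C2-C4 bond order of 0.19 at the transition state and an N6-C1 bond order of 0.33. On the board we note that C2-C4 has covered 18% of the way to its product bond order, and N6-C1 has covered 28% of the way to its product bond order. We can also write down that on average the two forming bonds stand at 23% of their change in bond order. As to where the saddle point lies on the path, the blind forecast that the transition state would be central does not hold: the transition state is early.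

What about the flow of electrons between the two molecules? In the orbital energies, the gap from the HOMO of partner A to the LUMO of partner B at B3LYP-D3(BJ)/def2-SVP, 4.2 eV, is smaller than the gap from the HOMO of partner B to the LUMO of partner A at B3LYP-D3(BJ)/def2-SVP, 5.7 eV. At the saddle point partner A has given up 0.17 e of charge at the transition state.

What remains is the height of the climb. For the energies we need a convention: the level is ωB97M-V/def2-TZVP//B3LYP-D3(BJ)/def2-SVP in the gas phase and the energies are given in electronic energy, unless something else is named; a barrier is counted from the separated molecules. We split the climb into the cost of bending each molecule and what the two get back from each other, and here the 10.1 kcal/mol of electronic energy to distort partner A, the 6.7 kcal/mol of electronic energy to distort partner B and the electronic interaction energy of -14.8 kcal/mol between them add up to the barrier of 2.0 kcal/mol in electronic energy above the separated molecules at B3LYP-D3(BJ)/def2-SVP in the gas phase. With the same geometries and the other functionals and basis sets, keeping the structures of the saddle point and of the minima on both sides as B3LYP-D3(BJ)/def2-SVP gave them, the barrier in electronic energy above the separated molecules in the gas phase is 2.0 kcal/mol at B3LYP-D3(BJ)/def2-SVP, 5.1 kcal/mol at B3LYP-D3(BJ)/def2-TZVP, 5.9 kcal/mol at M06-2X/6-311+G(d,p), 6.5 kcal/mol at ωB97X-D/6-311+G(d,p) and 7.0 kcal/mol at ωB97M-V/def2-TZVP. The blind forecast of 13.0 kcal/mol for the barrier in electronic energy above the separated molecules at ωB97M-V/def2-TZVP//B3LYP-D3(BJ)/def2-SVP in the gas phase was 6.0 kcal/mol too high.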